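The question is how high the barrier of one addition of an aldehyde to a chlorofuran stands across five members, and which computed quantities can be read beside it. One position varies: the methylene carbon next to the aldehyde carbon carries a methoxycarbonyloxy, fluoro, difluoromethyl, 3-furyl or 2-furyl group. The furan partner `Clc1ccco1` stays the same, and the aldehydes are `COC(=O)OCC=O`, `O=CCF`, `O=CCC(F)F`, `O=CCc1ccoc1` and `O=CCc1ccco1`.

For the methoxycarbonyloxy member the reaction is drawn as `Cl[c:6]1o[cH:9][cH:7][cH:2]1.COC(=O)OC[CH:5]=[O:8]>>COC(=O)OC[C@@H:5]1[C@@:6]2(Cl)O[C@H:9]([CH:7]=[CH:2]2)[O:8]1`. All five members share these changes. C6, the ring carbon bearing chlorine, bonds to the aldehyde carbon C5, so C6-C5 forms. C9, the other ring carbon next to the furan oxygen, bonds to the aldehyde oxygen O8, so C9-O8 forms. C5-O8 drops to a single bond, C6-C2 and C7-C9 drop to single bonds, and C2-C7 rises to a double bond. In every member, C6, C2, C7, C9, O8 and C5 form a ring of six atoms at the transition state.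

The varied group sits one atom away from C5, outside that ring. The drawn structures give two groups of members. In the methoxycarbonyloxy and fluoro members, an oxygen or a fluorine atom is bonded directly to the methylene carbon. In the difluoromethyl, 3-furyl and 2-furyl members, that methylene carbon is bonded to another carbon. The two furyl groups differ in their point of attachment: the 2-furyl ring is joined through a carbon next to its oxygen, the 3-furyl ring through a carbon one atom removed from it.

How high are the barriers? The setting, unless another is named: electronic energy, ωB97M-V/def2-TZVP//B3LYP-D3(BJ)/def2-SVP, the gas phase, with a barrier measured from the separated molecules. In the group with oxygen or fluorine on the methylene carbon, the barrier in electronic energy above the separated molecules at ωB97M-V/def2-TZVP//B3LYP-D3(BJ)/def2-SVP in the gas phase for the methoxycarbonyloxy member, 20.5 kcal/mol, is lower than that for the fluoro member, 21.6 kcal/mol. Among the carbon-bearing groups, the barrier in electronic energy above the separated molecules at ωB97M-V/def2-TZVP//B3LYP-D3(BJ)/def2-SVP in the gas phase for the difluoromethyl member, 22.9 kcal/mol, and that for the 3-furyl member, 22.4 kcal/mol, are about the same. The remaining member has a barrier for the 2-furyl member of 21.4 kcal/mol in electronic energy above the separated molecules at ωB97M-V/def2-TZVP//B3LYP-D3(BJ)/def2-SVP in the gas phase. Across the five, the calculation spans a range of 2.4 kcal/mol between the lowest and the highest value of the barrier in electronic energy above the separated molecules at ωB97M-V/def2-TZVP//B3LYP-D3(BJ)/def2-SVP in the gas phase in the series.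

What reaction energy stands beside each barrier? The calculation arrives at a reaction energy for the methoxycarbonyloxy member of -3.7 kcal/mol in electronic energy between the separate, relaxed molecules of the two sides at ωB97M-V/def2-TZVP//B3LYP-D3(BJ)/def2-SVP in the gas phase. Beside that stands a reaction energy for the fluoro member of -2.2 kcal/mol in electronic energy between the separate, relaxed molecules of the two sides at ωB97M-V/def2-TZVP//B3LYP-D3(BJ)/def2-SVP in the gas phase. Next come a reaction energy for the difluoromethyl member of -2.9 kcal/mol in electronic energy between the separate, relaxed molecules of the two sides at ωB97M-V/def2-TZVP//B3LYP-D3(BJ)/def2-SVP in the gas phase and a reaction energy for the 3-furyl member of -1.4 kcal/mol in electronic energy between the separate, relaxed molecules of the two sides at ωB97M-V/def2-TZVP//B3LYP-D3(BJ)/def2-SVP in the gas phase. There is also a reaction energy for the 2-furyl member of -2.9 kcal/mol in electronic energy between the separate, relaxed molecules of the two sides at ωB97M-V/def2-TZVP//B3LYP-D3(BJ)/def2-SVP in the gas phase.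

How evenly do the two new bonds change? Here, by bond order is meant the Wiberg bond order in the IAO basis, at B3LYP-D3(BJ)/def2-SVP. The computed values include a synchronicity of 0.82 at the transition state of the methoxycarbonyloxy member, a synchronicity of 0.82 at the transition state of the fluoro member and a synchronicity of 0.82 at the transition state of the 2-furyl member. Alongside them stand a synchronicity of 0.78 at the transition state of the difluoromethyl member and a synchronicity of 0.77 at the transition state of the 3-furyl member.

What do the distances at the saddle point look like? The optimised structures have C6-C5 at 1.91 Å and C9-O8 at 1.99 Å at the transition state of the methoxycarbonyloxy member, C6-C5 at 1.90 Å and C9-O8 at 1.99 Å at the transition state of the fluoro member and C6-C5 at 1.90 Å and C9-O8 at 1.98 Å at the transition state of the 2-furyl member. The other two have C6-C5 at 1.87 Å and C9-O8 at 2.02 Å at the transition state of the difluoromethyl member and C6-C5 at 1.85 Å and C9-O8 at 2.03 Å at the transition state of the 3-furyl member.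

Two members have a particular feature. At the transition state of the difluoromethyl member, C6-C5 is further along than C9-O8, and at the transition state of the 3-furyl member, C6-C5 is further along than C9-O8. In numbers, C6-C5 has made 64% of its change in bond order at the transition state of the 3-furyl member, while C9-O8 has made 40% of its change in bond order. As for the position of the saddle point on the path, the transition state is central in all five members.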